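Student: Here is the reaction, `FC(F)(F)[C:9]#[N+:7][O-:6].N#CC[N:2]=[CH2:3]>>N#CC[N:2]1[C:9](C(F)(F)F)=[N:7][O:6][CH2:3]1`; which bonds have to be made and broken, and what does each reacting atom end up bearing?

Tutor: Two bonds have to be made, C9-N2 and O6-C3. Two others lose order as drawn: C9-N7 drops from a triple to a double bond, and N2-C3 drops to a single bond. The step drawn here, read from left to right, is a 1,3-dipolar cycloaddition of a nitrile oxide to an imine.

Take the nitrile oxide, `[O-:6][N+:7]#[C:9]C(F)(F)F`, from one end to the other. C9 carries the trifluoromethyl group and is triply bonded to N7. N7 bears a formal positive charge and is singly bonded to O6, which bears a formal negative charge. That gives a chain of three reacting atoms, C9, N7 and O6, with a carbon at one terminus and an oxygen at the other.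

The imine, `[CH2:3]=[N:2]CC#N`, brings two reacting atoms. C3 is a methylene end with two hydrogens, doubly bonded to N2. N2 carries the other substituent, a second methylene that bears the cyano group. The cyano group takes no part in the change, and the trifluoromethyl group likewise comes through as drawn.

The pairing runs carbon to nitrogen and oxygen to carbon: C9 meets N2, and O6 meets C3.

New in the product, `N#CC[N:2]1[CH2:3][O:6][N:7]=[C:9]1C(F)(F)F`, is a ring of five atoms, closed by C9-N2 and O6-C3, with the formal charges gone. C9 now holds a double bond to N7 and a single bond to N2, N2 bears three single bonds, and C3 stands between N2 and O6.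

On geometries from B3LYP-D3(BJ)/def2-SVP throughout: electronic energies in the gas phase, with barriers from the separated molecules. Between B3LYP-D3(BJ)/def2-SVP and B3LYP-D3(BJ)/def2-TZVP this step's barrier moves by +3.6 kcal/mol: from 6.5 kcal/mol to 10.1 kcal/mol. That move has a median of +3.1 kcal/mol in its class (57 steps computed alike) and runs from +2.1 kcal/mol to +4.2 kcal/mol in eight of ten: this step lies inside that span. Add the class's median to a barrier at B3LYP-D3(BJ)/def2-SVP: in eight of ten or more of these steps the sum lay within 1.1 kcal/mol of the barrier at B3LYP-D3(BJ)/def2-TZVP; on a next step of the class allow for as much. On this step itself 6.5 kcal/mol with the median added gives 9.6 kcal/mol, 0.5 kcal/mol from the 10.1 kcal/mol at B3LYP-D3(BJ)/def2-TZVP: within that allowance; without the median added the miss is 3.6 kcal/mol; this step is itself among the 57 steps counted.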